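Which bonds change when this bicyclic adduct loses carbon dioxide, and how high is the barrier of that step? In `C[C@@H]1[C@@H](C)[C@H:5]2[CH:3]=[CH:1][C@@H:7]1[C:2](=O)[O:4]2>>O=[C:2]=[O:4].C[C@@H]1[C@@H](C)[CH:5]=[CH:3][CH:1]=[CH:7]1`, C7 bears the carbonyl carbon C2, C5 bears the oxygen O4, and each of these two ring carbons has one hydrogen, an alkene carbon (C1 on C7, C3 on C5) and a neighbouring ring carbon with a methyl group. As drawn, from left to right, this step is a retro-Diels-Alder loss of carbon dioxide from the bicyclic adduct of a 2-pyrone and an alkene. C2 and O4, an ester group, form a two-atom bridge between C7 and C5 across a six-membered carbon ring, whose double bond is C1-C3. In the step, C7-C2 breaks and C5-O4 breaks. C2 and O4 leave as carbon dioxide, in which O4-C2 rises to a double bond beside the carbonyl double bond of C2. In the ring, C7-C1 and C3-C5 each rise to a double bond, and C1-C3 drops to a single bond. C7 and C5, stereocentres in the adduct, are alkene carbons in the cyclohexadiene product. The geometries are those optimised in the gas phase, and a solvent model enters by single-point energies on them; the level is B3LYP-D3(BJ)/def2-SVP throughout, and the kind of energy is electronic; barriers are heights above the reactant at its lowest located minimum. This step's barrier is 31.8 kcal/mol in the gas phase and 30.6 kcal/mol in a conductor-like polarizable continuum model of toluene: a change of -1.2 kcal/mol. With 400 steps of this class counted, the shifts centre on a median of -0.9 kcal/mol, with eight of ten inside -1.2 kcal/mol to -0.3 kcal/mol; this step, itself counted, lies at the lower edge of that span. When a further step of the class is taken up, the estimate of the barrier in the conductor-like model of toluene is the value in the gas phase less 0.9 kcal/mol; the margin on that is 0.6 kcal/mol, the farthest that the span runs from its median; the margin speaks of the shift alone and leaves open whether the continuum model is right; at 0.6 kcal/mol the margin is over half of the median's 0.9 kcal/mol: the rule says which way the barrier shifts rather than how far. This step's barrier by the rule is 31.8 kcal/mol less 0.9 kcal/mol, which is 30.9 kcal/mol; in the conductor-like model of toluene the calculation finds 30.6 kcal/mol, and that leaves 0.3 kcal/mol, inside the margin; with nothing taken off the gap would be 1.2 kcal/mol.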